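Start with what sits on the reacting atoms. In the furan `CC[c:4]1[cH:2][cH:8][cH:3]o1` the ring carbon C4 carries the ethyl group and C3 carries only a hydrogen; both stand next to the ring oxygen. In the enal `[CH2:7]=[CH:6]C=O` C6 carries the aldehyde group and C7 is the methylene end. The new bonds C4-C7 and C3-C6 form, so the ring oxygen ends as a bridge in `CC[C@@]12C=C[C@@H](O1)[C@H](C=O)C2`. The reacting atoms make a ring of six at the transition state, which is endo with the enal s-cis.

The forecaster reasoned that the aldehyde group leaves C7 as the poorer carbon in electrons, and that the ethyl group pushes density toward C3. It reasoned that joining C3 to C7 would be the natural pairing, so that the pairing at hand should cost extra. The forecaster thought that the endo, s-cis arrangement would give some of that back. The forecaster argued that the furan would give up its ring stabilisation, and that the bridged product should therefore release only a limited amount of energy.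

Now to energies, with the convention up front: barriers are counted from the separated molecules; unless something else is named they are given in electronic energy, in the gas phase, at ωB97M-V/def2-TZVP//B3LYP-D3(BJ)/def2-SVP. For this saddle point the calculation gives a barrier in electronic energy above the separated molecules at ωB97M-V/def2-TZVP//B3LYP-D3(BJ)/def2-SVP in the gas phase that comes to 17.1 kcal/mol. The blind forecast of 22.0 kcal/mol for the barrier in electronic energy above the separated molecules at ωB97M-V/def2-TZVP//B3LYP-D3(BJ)/def2-SVP in the gas phase lies 4.9 kcal/mol over the calculated value. Across the whole step there is a reaction energy of -12.6 kcal/mol in electronic energy between the separate, relaxed molecules of the two sides at ωB97M-V/def2-TZVP//B3LYP-D3(BJ)/def2-SVP in the gas phase. On that energy, the blind forecast of -13.0 kcal/mol for the reaction energy in electronic energy between the separate, relaxed molecules of the two sides at ωB97M-V/def2-TZVP//B3LYP-D3(BJ)/def2-SVP in the gas phase lies 0.4 kcal/mol under the calculated value and counts as a hit.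

The same saddle point carries other numbers as well. With vibrations counted in, going from electronic energy to electronic energy with zero-point energy at B3LYP-D3(BJ)/def2-SVP in the gas phase raises the barrier, counted from the separated molecules, by 1.6 kcal/mol. One kind further, going from electronic energy to enthalpy at B3LYP-D3(BJ)/def2-SVP in the gas phase moves the barrier, counted from the separated molecules, by 0.8 kcal/mol, which counts as about the same. The harmonic free energy is a barrier in free energy (harmonic, 1 atm) above the separated molecules at ωB97M-V/def2-TZVP//B3LYP-D3(BJ)/def2-SVP in the gas phase that comes to 32.0 kcal/mol. In the treatment of low modes after Grimme, each vibration's entropy lies between that of a harmonic oscillator and that of a free rotor, nearer the rotor the softer the vibration, while zero-point energy and enthalpy stay harmonic. With that treatment and the other standard state one finds a barrier in free energy (low modes after Grimme, 1 M) above the separated molecules at ωB97M-V/def2-TZVP//B3LYP-D3(BJ)/def2-SVP in the gas phase that comes to 30.3 kcal/mol.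

The last question is where the count begins. The two partners can form a complex, and from there the optimised structures yield a barrier in electronic energy above the complex of the two partners at ωB97M-V/def2-TZVP//B3LYP-D3(BJ)/def2-SVP in the gas phase that comes to 19.6 kcal/mol.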